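A: On seeing `C1CC12[C@H]1C[N:6]1[CH2:9]2` drawn beside `C1CC12[C@H]1C[NH+:6]1[CH-:9]2`, the forecaster thought of a hydrogen that hops between two atoms which are themselves bonded. H9 sits on C9, and C9 is joined directly to N6. In the drawn change C9-H9 breaks and N6-H9 forms, and the three reacting atoms make a ring of three.

B: What did it expect such a ring to cost?

A: The forecaster reasoned that both partial bonds would be bent away from the directions they would like. It expected that to make the shift a hard one.

B: And the product side?

A: As drawn, the product carries a positive formal charge on N6 and a negative one on C9, next to each other. The neighbours of C9 are N6 and the spiro carbon of the cyclopropane, both saturated. The forecaster argued that nothing there would steady a negative charge on carbon. It thought the bridgehead nitrogen would be a poor base, since it held that the lone pair would be pinched in the small rings. It also expected the separation of charge to cost extra with no surroundings to support it.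

B: Where would that put the saddle point?

A: The forecaster concluded that the product should lie high above the reactant, and it reasoned that the saddle should then look like the product. It expected H9 to be closer to nitrogen than to carbon there, and it guessed a high barrier.

B: Geometry, then. What does the calculation give for the two bonds?

A: It starts with C9-H9 at 1.10 Å at the reactant end of the path and ends with N6-H9 at 1.02 Å at the product end of the path. At the saddle point the calculation finds lengths of 1.11 Å for N6-H9 and 1.55 Å for C9-H9 at the transition state, with a single imaginary frequency of 1507i cm-1.

B: Which stretch carries that mode?

A: In the calculation C9-H9 makes up 80% of the stretching of the two forming and breaking bonds in the imaginary mode.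

B: How far has the bonding changed by then?

A: A word on the bookkeeping: the charges are IAO charges and the bond orders are of Wiberg's kind, in the IAO basis, at B3LYP-D3(BJ)/def2-SVP. By that count on average the two forming and breaking bonds stand at 69% of their change in bond order at the transition state. The calculated charges show C9 with a charge of -0.13 e at the reactant end of the path, and then C9 with a charge of -0.39 e at the transition state.

B: Is there any stop on the way?

A: According to the calculation, the path runs in one stage.

B: Now the energies. How are they counted?

A: The convention is this: barriers are counted from the minimum at the reactant end of the path; unless something else is named they are given in electronic energy, in the gas phase, at ωB97M-V/def2-TZVP//B3LYP-D3(BJ)/def2-SVP. The calculation gives an 88.3 kcal/mol barrier in electronic energy above the minimum at the reactant end of the path at ωB97M-V/def2-TZVP//B3LYP-D3(BJ)/def2-SVP in the gas phase. For the whole step it gives a reaction energy of 58.3 kcal/mol in electronic energy between the minima at the two ends of the path at ωB97M-V/def2-TZVP//B3LYP-D3(BJ)/def2-SVP in the gas phase.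

B: Then take the guesses one at a time, beginning with the position of the saddle.

A: On the position: the blind forecast that the transition state would be late holds: the transition state is late.

B: The bond to nitrogen?

A: On that length: the blind forecast of 1.28 Å for N6-H9 at the transition state came out 0.17 Å too long.

B: The bond to carbon?

A: On that one: the forecast of 1.42 Å for C9-H9 came out 0.13 Å too short, which counts as a hit.

B: And the height?

A: On the height: the blind forecast of 68.0 kcal/mol for the barrier in electronic energy above the minimum at the reactant end of the path at ωB97M-V/def2-TZVP//B3LYP-D3(BJ)/def2-SVP in the gas phase came out 20.3 kcal/mol too low.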